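Student: Which bonds change when this anion comes apart, and how high is the climb?

Tutor: Begin with the drawing, `C[C:7](=O)[O:5][N-:1][C:2](=[O:9])[C:4](C)(C)c1ccc(Br)cc1>>C[C:7](=O)[O-:5].C[C:4](C)(c1ccc(Br)cc1)[N:1]=[C:2]=[O:9]`. The negative charge sits on N1, and N1 has two neighbours. One is O5, which carries the acetyl group through C7. The other is the carbonyl carbon C2, with its oxygen O9. Beside C2 stands C4, a carbon that bears two methyl groups and a benzene ring with bromine on it.

As drawn, from left to right, this step is a Lossen rearrangement of an O-acyl hydroxamate anion to an isocyanate and a carboxylate ion.

Now count the changes. N1-O5 breaks, and O5 leaves with the acetyl group as the carboxylate ion. C4-C2 breaks too, while C4-N1 forms, so C4 exchanges C2 for N1 as its partner. C2-N1 rises to a double bond.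

Do all of these changes pass through one saddle point, or does an intermediate stand between them? The path has a single stage.

So what does the transition state look like? The reactant end has C4-C2 at 1.56 Å at the reactant end of the path and N1-O5 at 1.45 Å. In the optimised transition state the calculation finds C4-N1 at 2.22 Å and C4-C2 at 1.85 Å and N1-O5 at 2.09 Å at the transition state. The product end has C4-N1 at 1.47 Å at the product end of the path.

To compare the bonds, note that by bond order is meant the Wiberg bond order in the IAO basis, by charge the IAO charge, at B3LYP-D3(BJ)/ma-def2-SVP (with p functions on hydrogen). How far has each bond come? N1-O5 stands at 68% of its change in bond order at the transition state. C4-C2 stands at 47% of its change in bond order. C4-N1 stands at 22% of its change in bond order. What of the sequence? Along the path C4-N1 lags behind N1-O5, and along the path C4-N1 lags behind C4-C2.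

Where between reactant and product does this point lie? This is a central transition state, and on average the three forming and breaking bonds stand at 46% of their change in bond order at the transition state.

What happens to the charge on the departing oxygen? The computed values are a charge of -0.28 e on O5 at the reactant end of the path and a charge of -0.56 e on O5 at the transition state.

That leaves your second question, and for the energies, unless the sentence names something else, read every energy as electronic energy at ωB97M-V/def2-TZVP on geometries from B3LYP-D3(BJ)/ma-def2-SVP (with p functions on hydrogen) in a conductor-like polarizable continuum model of water and every barrier as measured from the reactant at its lowest located minimum; the geometries were optimised in that medium too. How high is the climb? The calculation gives a 30.9 kcal/mol barrier above the reactant at its lowest located minimum, in electronic energy at ωB97M-V/def2-TZVP//B3LYP-D3(BJ)/ma-def2-SVP (with p functions on hydrogen) in a conductor-like polarizable continuum model of water.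

And where does the step end? Its end point comes with a -27.9 kcal/mol reaction energy between the separate, relaxed molecules of the two sides, in electronic energy at ωB97M-V/def2-TZVP//B3LYP-D3(BJ)/ma-def2-SVP (with p functions on hydrogen) in a conductor-like polarizable continuum model of water.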